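Start with the drawn partners. `CC[C:9](C)=[N+:8]=[N-:7]` is the diazo partner in both reactions: C9 carries an ethyl group and a methyl group and is joined to N8, and N7 sits at the end of the chain. The other partner is a terminal alkyne, `[CH:6]#[C:4]CC(F)(F)F` in one reaction and `[CH:6]#[C:4]CC1OCCO1` in the other. C6 at the alkyne's end carries a hydrogen. C4 carries a methylene carbon, and that methylene carbon holds the one group that differs: trifluoromethyl in the first member, 1,3-dioxolan-2-yl in the second.

The first reaction as drawn is `CC[C:9](C)=[N+:8]=[N-:7].FC(F)(F)C[C:4]#[CH:6]>>CC[C@:9]1(C)[N:8]=[N:7][C:4](CC(F)(F)F)=[CH:6]1`, and the second is `CC[C:9](C)=[N+:8]=[N-:7].C1COC(C[C:4]#[CH:6])O1>>CC[C@:9]1(C)[N:8]=[N:7][C:4](CC2OCCO2)=[CH:6]1`. C9-C6 forms, N7-C4 forms, C4-C6 drops from a triple to a double bond, and C9-N8 drops to a single bond. The product ring holds five atoms: C9, N8, N7, C4 and C6.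

The changed group therefore stands on neither C4 nor C6. The methylene carbon lies between it and C4, and the group is the same distance from C4 in both members. Does a change at that position reach the barrier at all? If it does, in which direction, and by how much?

The setting, unless another is named: electronic energy, ωB97M-V/def2-TZVP//B3LYP-D3(BJ)/def2-SVP, the gas phase, with a barrier measured from the separated molecules. In the calculation, going from the trifluoromethyl member to the 1,3-dioxolan-2-yl member raises the barrier in electronic energy above the separated molecules at ωB97M-V/def2-TZVP//B3LYP-D3(BJ)/def2-SVP in the gas phase by 1.3 kcal/mol, from 10.3 kcal/mol to 11.6 kcal/mol.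

Now to the transition state of each member. By bond order is meant the Wiberg bond order in the IAO basis, by charge the IAO charge, at B3LYP-D3(BJ)/def2-SVP. Where does each transition state lie along the path? The transition state is early in both members.

The group hangs off the carbon attached to C4, and the bond to ask about next is N7-C4. How long is it in each member, and what charge sits on C4 and on N7? Then comes C9-C6, at the other side of the ring being made. How long is that bond, and what charge sits on C9 and on C6? At the saddle point, the two members are about the same in the C9-C6 distance, the N7-C4 distance, the charge on C9, the charge on N7, the charge on C6 and the charge on C4, all at the transition state.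

The step ends at the ring drawn above, and the two products carry the same two groups on C9 as the diazo partner did. How do the two ends compare? The reaction energy in electronic energy between the separate, relaxed molecules of the two sides at ωB97M-V/def2-TZVP//B3LYP-D3(BJ)/def2-SVP in the gas phase for the 1,3-dioxolan-2-yl member, -60.2 kcal/mol, is higher than that for the trifluoromethyl member, -62.0 kcal/mol.

One more look at the barrier, now with the method that produced the geometries. The barrier in electronic energy above the separated molecules at B3LYP-D3(BJ)/def2-SVP in the gas phase for the trifluoromethyl member, 7.4 kcal/mol, and that for the 1,3-dioxolan-2-yl member, 7.9 kcal/mol, are about the same.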